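At the reactant end of the path stand two molecules, `COC[N:5]=[N+:6]=[N-:2]` and `Fc1ccccc1[C:8]#[CH:9]`. In the azide, N5 carries the methoxymethyl group through its methylene carbon and is doubly bonded to N6, which carries the formal positive charge; N6 is doubly bonded in turn to N2, which carries the formal negative charge. In the alkyne, C8 carries the fluorophenyl ring, with the fluorine on the ring carbon next to the point of attachment, and is triply bonded to C9, which carries one hydrogen. As drawn, no bond joins the two molecules. The reaction as drawn runs `COC[N:5]=[N+:6]=[N-:2].Fc1ccccc1[C:8]#[CH:9]>>COC[n:5]1[n:6][n:2][cH:9][c:8]1-c1ccccc1F`. As drawn, from left to right, this step is a 1,3-dipolar cycloaddition of an azide to an alkyne.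

The drawing shows what must change. Two bonds form, N5-C8 and N2-C9. Read around the drawn product, the atoms N5, N6, N2, C9 and C8 make up a ring of five atoms, with the methoxymethyl group on N5, the fluorophenyl ring on C8 and the hydrogen on C9. N5-N6, N6-N2 and C8-C9 remain as bonds of that ring.

The level here is B3LYP-D3(BJ)/def2-SVP in the gas phase and the kind of energy electronic energy, save where another is named; a barrier is measured from the complex of the two partners. By bond order is meant the Wiberg bond order in the IAO basis. Three matters stay open along the path: the distances between the atoms that must bond, the place and height of the transition state, and the extent of bond change there.

What distances separate N5 from C8 and N2 from C9 on the climb? At 24% of the stretch of the path in which the bonds change the electronic energy at B3LYP-D3(BJ)/def2-SVP in the gas phase is 17.9 kcal/mol above the complex of the two partners, with N5-C8 at 2.28 Å (bond order 0.20), N2-C9 at 2.19 Å (0.26).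

Where does the transition state lie? The transition state comes at 30% of the stretch of the path in which the bonds change.

How high does it stand? The calculation finds an 18.3 kcal/mol barrier above the complex of the two partners, in electronic energy at B3LYP-D3(BJ)/def2-SVP in the gas phase. Beside it stands a 22.6 kcal/mol barrier above the complex of the two partners, in electronic energy at ωB97M-V/def2-TZVP//B3LYP-D3(BJ)/def2-SVP in the gas phase.

How far have the two forming bonds come at the transition state? At the transition state the two forming bonds stand, on average, at 22% of their change in bond order; under 40% counts as early and over 60% as late, so it is early; the per cent of the stretch measures something else, the place on the way.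

The path has a single stage. What lengths and bond orders do N5-C8 and N2-C9 reach beyond the transition state? At 96% of the stretch of the path in which the bonds change the electronic energy at B3LYP-D3(BJ)/def2-SVP in the gas phase is 50.6 kcal/mol below the complex of the two partners, with N5-C8 at 1.50 Å (bond order 1.11), N2-C9 at 1.40 Å (1.27).

The point at 96% of that stretch is not the path's end: its energy stands 14.4 kcal/mol above the minimum at the product end of the path. The step has a reaction energy between the minima at the two ends of the path, in electronic energy at B3LYP-D3(BJ)/def2-SVP in the gas phase that comes to -65.0 kcal/mol.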